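The two reactants are `[O:3]=[CH2:1]`, a carbonyl compound whose carbon C1 bears two hydrogens and is doubly bonded to O3, and `NN[O:8][CH3:4]`, in which O8 sits between the methyl carbon C4 and a chain of two nitrogens. The product `NN[O:8][CH2:1][O:3][CH3:4]` holds C1 as a methylene unit between O8 and O3, and the methyl group now stands on O3. Setting the two sides next to each other gives the list of changes. C1-O8 forms. C4-O3 forms. C4-O8 breaks. C1-O3, drawn double in the reactant, drops to a single bond. The four reacting atoms C1, O3, C4 and O8 make up a ring of four atoms at the saddle point, and the nitrogen chain remains on O8 on both sides.

From the structures alone, the forecaster reasoned that handing a methyl group from one oxygen to another inside so small a ring would deny C4 the linear arrangement that backside displacement at a saturated carbon prefers. It reasoned that both partial bonds to C4 would have to lie on the same side, and that this alone should make the step very costly. The forecaster judged that O8 would be only a mildly activated nucleophile, and that attack on the carbonyl carbon should nevertheless be the easier part of the step. The forecaster argued that nothing charged, no catalyst and no proton shuttle would bring relief, so it expected a barrier of corresponding height. For the geometry, the forecaster pictured the methyl group roughly equidistant from the two oxygens, with its old bond to O8 strongly stretched, and it expected the bond from O8 to C1 to be still distant. It therefore guessed that the breaking bond would have changed by the greater share.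

What does the saddle point look like? The calculation gives lengths of 1.55 Å for C1-O8 and 2.14 Å for C4-O3 and 2.04 Å for C4-O8 at the transition state. For the forming bond at the carbonyl carbon, the forecast of 1.85 Å for C1-O8 came out 0.30 Å too long. For the breaking bond at the methyl carbon, the forecast of 1.95 Å for C4-O8 came out 0.09 Å too short, which counts as a hit.

Distances do not say how far a bond has changed, and bond orders are needed for that; the charges are IAO charges and the bond orders are of Wiberg's kind, in the IAO basis, at B3LYP-D3(BJ)/def2-SVP on the data set's geometries. On this scale the calculation finds that C1-O8 stands at 77% of its change in bond order at the transition state, that C4-O8 stands at 60% of its change in bond order, and that C4-O3 stands at 43% of its change in bond order. For the two new bonds, at the transition state, C4-O3 is less advanced than C1-O8. For the two bonds at the methyl carbon, at the transition state, C4-O3 is less advanced than C4-O8. On the pair that the forecaster compared: the blind forecast that C4-O8 would be further along than C1-O8 at the transition state stays open: the calculation does not settle it. The former carbonyl bond shows a bond order of 1.28 for C1-O3 at the transition state. As to where the saddle point stands between the two sides, this is a central transition state.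

How high is the barrier? A convention comes before the energies: barriers are counted from the separate reactants, each as the data set optimised it on its own; unless something else is named they are given in electronic energy, in the gas phase, at B3LYP-D3/TZVP. The energies are the RGD1 data set's own, at B3LYP-D3/TZVP; the set assigned the saddle point to this reaction with a trained classifier and reports no path followed from it at a DFT level; bond orders and charges are ours, at B3LYP-D3(BJ)/def2-SVP on the data set's geometries. The calculation gives a barrier of 55.1 kcal/mol in electronic energy at B3LYP-D3/TZVP in the gas phase (above the separate reactants, each as the data set optimised it on its own). Held against this number, the blind forecast of 48.0 kcal/mol for the barrier in electronic energy at B3LYP-D3/TZVP in the gas phase (above the separate reactants, each as the data set optimised it on its own) came out 7.1 kcal/mol too low. For the two sides, the calculation gives a reaction energy of -19.9 kcal/mol in electronic energy at B3LYP-D3/TZVP in the gas phase (between the molecules of the two sides, each as the data set optimised it on its own). For the back reaction the calculation gives a 75.0 kcal/mol reverse barrier in electronic energy at B3LYP-D3/TZVP in the gas phase (above the product as the data set optimised it on its own).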